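A: Start with `O=[c:4]1[o:5][n:2][c:1](-[c:9]2ccc(C3CC3)nc2)[o:7]1`. Its ring has five atoms. C1 carries the pyridine ring through C9, and a cyclopropyl group sits on the pyridine carbon next to the pyridine nitrogen. N2 stands next to C1 and is bonded to O5. C4 carries the carbonyl oxygen and is flanked by O5 and O7, and O7 links back to C1.

B: Write the step out in full.

A: As drawn: `O=[c:4]1[o:5][n:2][c:1](-[c:9]2ccc(C3CC3)nc2)[o:7]1>>O=[C:4]=[O:5].c1c[c:9]([N:2]=[C:1]=[O:7])cnc1C1CC1`.

B: And what class of step is that?

A: As drawn, from left to right, this step is a loss of carbon dioxide from a dioxazolone to an isocyanate (the Lossen type).

B: Which bonds does it touch?

A: C9-N2 forms, while C9-C1, N2-O5 and C4-O7 break. C4 leaves with O5 and the carbonyl oxygen as carbon dioxide. C1 keeps N2 and O7, so those three atoms form the isocyanate group on C9.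

B: What would one expect from the structures alone?

A: The forecaster reasoned that the weak N2-O5 bond would give way first. It expected C9 to bridge from C1 to N2 only once N2 had lost its oxygen. The transition state should sit roughly midway. The forecaster reasoned that cleavage and migration would be separated in time, so that the path would run in two stages. The forecaster judged that the barrier would be the price of cleaving N2-O5 inside a ring with little relief until the migration began.

B: Then let us follow the calculation. What are its terms?

A: There are two conventions. Energies are given in electronic energy at B3LYP-D3(BJ)/def2-SVP in the gas phase, unless something else is named, and a barrier is counted from the minimum at the reactant end of the path. The bond orders are of Wiberg's kind, in the IAO basis.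

B: Where do C9-N2, N2-O5 and C4-O7 stand near the reactant end of the stretch?

A: 1% into the stretch of the path in which the bonds change, the electronic energy at B3LYP-D3(BJ)/def2-SVP in the gas phase stands at 10.2 kcal/mol above the minimum at the reactant end of the path; C9-N2 is 2.40 Å long (bond order 0.01), C9-C1 is 1.50 Å long (1.00), N2-O5 is 1.45 Å long (0.96), C4-O7 is 1.49 Å long (0.86).

B: Where does the transition state lie?

A: The transition state comes at 35% of the stretch of the path in which the bonds change. The blind forecast that the transition state would be central holds: the four forming and breaking bonds have made 45% of their change in bond order at the transition state, on average: by that measure (under 40% early, over 60% late) it is central; where it lies on the way, in per cent of the stretch, is another measure.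

B: How high is it?

A: The calculation finds a 44.4 kcal/mol barrier in electronic energy above the minimum at the reactant end of the path at ωB97M-V/def2-TZVP//B3LYP-D3(BJ)/def2-SVP in the gas phase. The path's own profile has a 41.5 kcal/mol barrier in electronic energy above the minimum at the reactant end of the path at B3LYP-D3(BJ)/def2-SVP in the gas phase. The blind forecast of 35.0 kcal/mol for the barrier in electronic energy above the minimum at the reactant end of the path at B3LYP-D3(BJ)/def2-SVP in the gas phase was 6.5 kcal/mol too low.

B: Do the bonds change together or one after the other?

A: The blind forecast that N2-O5 would change before C9-N2 along the path holds: along the path C9-N2 lags behind N2-O5. Bond by bond, in the ring, C4-O7 is half changed at 19% of the stretch of the path in which the bonds change, and N2-O5 is half changed at 28% of that stretch. By this measure C4-O7 leads, so the guess that N2-O5 would be the first bond to give way does not hold. At C9, C9-N2 is half changed at 59% of that stretch, and C9-C1 is half changed at 62% of that stretch.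

B: And the shape of the energy profile?

A: The blind forecast that the path would run in two stages does not hold: the path runs in one stage.

B: I propose we look at C9 with its two partners, C1 and N2, further along the stretch. What do they show there?

A: 75% into the stretch of the path in which the bonds change, the electronic energy at B3LYP-D3(BJ)/def2-SVP in the gas phase stands at 5.7 kcal/mol above the minimum at the reactant end of the path; C9-N2 is 1.57 Å long (bond order 0.78), C9-C1 is 1.77 Å long (0.31), N2-O5 is 2.54 Å long (0.00), C4-O7 is 2.47 Å long (0.02). At 75% of that stretch the path is not yet at its end: the energy there lies 51.3 kcal/mol above the minimum at the product end of the path. The step has a -45.6 kcal/mol reaction energy in electronic energy between the minima at the two ends of the path at B3LYP-D3(BJ)/def2-SVP in the gas phase.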